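Could you walk me through `C=C/[CH:3]=[CH:6]\[CH:8]=[CH:1]/[C:5](C)=[O:4]>>C=C[C@H:3]1[CH:6]=[CH:8][CH:1]=[C:5](C)[O:4]1`: which bonds have to be made and broken between the labelled atoms, and how far does the barrier of this step depend on the kind of calculation used?

The step drawn here, read from left to right, is a 6 pi electrocyclic ring closure.

Start with the one bond that has to be made: C3-O4 forms. It joins a carbon inside the chain to the oxygen of the ketone. No bond breaks outright in this step, and each of the other five changes is a change of bond order between atoms that are neighbours on both sides of the arrow. C3-C6 drops to a single bond, C8-C1 drops to a single bond, and C5-O4 drops to a single bond. C6-C8 rises to a double bond, and C1-C5 rises to a double bond.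

Now look at what carries those bonds. The reactant is an open chain of eight carbons, a ketone with three carbon-carbon double bonds that alternate with single bonds all the way along to the carbonyl group. C5 is the carbonyl carbon, and it bears a methyl group as well as O4. C1, C8 and C6 each bear one hydrogen. C3 bears one hydrogen and a vinyl group, and the double bond of that vinyl group stands unchanged on both sides of the arrow.

The product is a six-membered ring holding one oxygen. O4 now links C3 and C5 within it, C3 is a stereocentre bearing the vinyl group and one hydrogen, and the methyl group on C5 sits on a ring double bond.

On geometries from B3LYP-D3(BJ)/def2-SVP throughout: electronic energies in the gas phase, with barriers from the reactant at its lowest located minimum.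

At B3LYP/def2-SVP this step's barrier is 26.9 kcal/mol, at B3LYP-D3(BJ)/def2-SVP 24.5 kcal/mol: a move by -2.4 kcal/mol.

Eight of ten of the 171 steps of its class computed alike show a move between -3.3 kcal/mol and -1.0 kcal/mol, with a median of -1.5 kcal/mol: this step lies inside that span.

A next step of this class computed alike: its barrier at B3LYP/def2-SVP plus the class's median, give or take 1.8 kcal/mol, is what to expect at B3LYP-D3(BJ)/def2-SVP: it held in eight of ten or more of these steps.

On this step itself 26.9 kcal/mol with the median added gives 25.4 kcal/mol, 0.9 kcal/mol from the 24.5 kcal/mol at B3LYP-D3(BJ)/def2-SVP: within that allowance.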